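Exam question: which bonds change, in what sequence and over what barrier, in the reaction `CN/[N:1]=[NH+:3]\[CH2-:6].C[CH:8](C)C>>CN[NH:1][NH:3][CH2:6][C:8](C)(C)C`?

The reacting atoms N1, N3, C6, C8 and H8 form a ring of five atoms at the transition state. One partner is an open chain. A methylamino group stands on N1, N1 is doubly bonded to N3, N3 carries a hydrogen and the formal positive charge, and C6 is a methylene end with the formal negative charge. The other partner is an alkane: C8 is its central carbon, joined to three methyl groups and to H8. The drawn structures call for three changes of connection: C8-C6 forms, N1-H8 forms and C8-H8 breaks. In addition, N1-N3 drops to a single bond. C8 has to take C6 as a new neighbour in place of H8, and H8 has to pass to N1. In the drawn product, the former H8 stands on N1, C6 is joined to C8, and the chain of three nitrogen atoms carries no formal charge. The methyl group on the outer nitrogen and the three methyl groups on C8 stay as they are.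

What follows is electronic energy at B3LYP-D3(BJ)/def2-SVP in the gas phase wherever nothing else is named, with each barrier counted from the complex of the two partners. By bond order is meant the Wiberg bond order in the IAO basis, by charge the IAO charge.

The atoms to watch along the path are C8, C6, N1 and H8. 2% into the stretch of the path in which the bonds change, the electronic energy at B3LYP-D3(BJ)/def2-SVP in the gas phase stands at 28.3 kcal/mol above the complex of the two partners; C8-C6 is 2.74 Å long (bond order 0.03), N1-H8 is 1.74 Å long (0.07), C8-H8 is 1.09 Å long (0.86).

Where does the transition state lie? The transition state lies at 25% of the stretch of the path in which the bonds change, and judged by how far the bond changes have come, the transition state is central.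

How high is that transition state? The saddle point carries a barrier of 51.5 kcal/mol in electronic energy above the complex of the two partners at B3LYP-D3(BJ)/def2-SVP in the gas phase. Beside it stands a barrier of 53.4 kcal/mol in electronic energy above the complex of the two partners at ωB97M-V/def2-TZVP//B3LYP-D3(BJ)/def2-SVP in the gas phase.

How many stages does the path have? The path has a single stage.

Do the bonds change together or one after the other? N1-H8 is half changed at 21% of the stretch of the path in which the bonds change, C8-H8 is half changed at 21% of that stretch, and C8-C6 is half changed at 36% of that stretch.

And how do the three bonds stand against each other at the saddle point? At the transition state, N1-H8 is further along than C8-C6, and at the transition state, C8-C6 is less advanced than C8-H8.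

Past the transition state, return to the same atoms C8, C6, N1 and H8. 50% into the stretch of the path in which the bonds change, the electronic energy at B3LYP-D3(BJ)/def2-SVP in the gas phase stands at 45.6 kcal/mol above the complex of the two partners; C8-C6 is 2.44 Å long (bond order 0.57), N1-H8 is 1.05 Å long (0.80), C8-H8 is 1.85 Å long (0.11).

The point at 50% of that stretch is not the path's end: its energy stands 62.9 kcal/mol above the minimum at the product end of the path. The calculation gives a -17.3 kcal/mol reaction energy in electronic energy between the minima at the two ends of the path at B3LYP-D3(BJ)/def2-SVP in the gas phase.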